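Bonds to make and break in `C[SiH:2](C)[CH2:1][C:8](C=O)=[O:4]>>C[SiH:2](C)[O:4][C:8](C=O)=[CH2:1]`: Si2-O4 forms, Si2-C1 breaks. As drawn, from left to right, this step is a 1,3-shift of a silyl group from carbon to oxygen.

Start with the reactant, `C[SiH:2](C)[CH2:1][C:8](C=O)=[O:4]`. It is an open chain with no ring and no formal charge. Si2 carries four substituents: two methyl groups, one hydrogen and C1. C1 is a methylene carbon with two hydrogens, and it links the silicon to C8. C8 is a carbonyl carbon: O4 is double-bonded to it, and its remaining neighbour is the carbon of a formyl group. The chain therefore holds two carbonyl groups on adjacent carbons, a ketone carbonyl at C8 and an aldehyde carbonyl at the end. In the reactant, O4 has C8 as its one neighbour, and Si2 and O4 stand three bonds apart along the chain, through C1 and C8.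

The silicon keeps both methyl groups and its hydrogen, and exchanges one neighbour, C1, for O4. The other two changes lie on the path between those two atoms: C1-C8 rises to a double bond, and C8-O4 drops to a single bond. The formyl group stays on C8 as drawn, and its carbonyl stays a carbonyl. The two hydrogens of C1 stay on C1, and the hydrogen on silicon stays on silicon.

The product is `C[SiH:2](C)[O:4][C:8](C=O)=[CH2:1]`, again an open chain. New in it are the Si2-O4 bond, with O4 now bridging silicon and C8, and the C1-C8 double bond, with C1 now a terminal methylene end.

Gas phase, electronic energies, barriers from the reactant at its lowest located minimum; the geometries come from B3LYP-D3(BJ)/def2-SVP. Between B3LYP/def2-SVP and B3LYP-D3(BJ)/def2-SVP this step's barrier moves by +0.9 kcal/mol: from 34.7 kcal/mol to 35.6 kcal/mol. That move has a median of +1.0 kcal/mol in its class (118 steps computed alike) and runs from -0.1 kcal/mol to +1.7 kcal/mol in eight of ten: this step lies inside that span. For a next step of this class computed alike: add the class's median to the barrier at B3LYP/def2-SVP and allow for 1.1 kcal/mol: in eight of ten or more of these steps the sum lay that near the barrier at B3LYP-D3(BJ)/def2-SVP. This step's own sum, 35.7 kcal/mol, misses its barrier at B3LYP-D3(BJ)/def2-SVP by 0.1 kcal/mol: within the allowance; taken as it is, the barrier at B3LYP/def2-SVP misses that at B3LYP-D3(BJ)/def2-SVP by 0.9 kcal/mol; this step is one of the 118 steps counted.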